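How high is the barrier when this cobalt hydride hands its hydrogen to the alkene it holds? Here is the step, a cobalt hydride gripping a vinyl chloropurine side-on, from start to end: `[CoH:5]<-1(<-[C-]#[O+])(<-[C-:6]#[O+])(<-[CH2:4]=[CH:1]1c1nc2c(ncn2Cc2ccccc2)c(n1)Cl)<-[P:3](C)(C)C>>[Co:5](<-[C-]#[O+])(<-[C-:6]#[O+])([CH2:4][CH2:1]c1nc(Cl)c2ncn(Cc3ccccc3)c2n1)<-[P:3](C)(C)C`

The change drawn is an insertion of an alkene into a cobalt-hydrogen bond that gives the linear alkyl. The purine is the part a medicinal chemist recognises, but the action here sits at the metal. In the starting complex Co5 holds trimethylphosphine and two carbon monoxide ligands, and Co5 also holds H5 and the alkene C1-C4. C1 carries the chloropurine ring, and a benzyl group sits on one ring nitrogen. In the drawing of the end, C4 stays on Co5 as an alkyl carbon, C1 carries the former H5, and the chloropurine and benzyl groups come through unchanged. Both energies and geometries were obtained with the neural network potential OrbMol v2; OrbMol v2 was fitted to ωB97M-V/def2-TZVPD, and a small network taught at that level on similar steps corrected energies and geometries alike. On Co5, P3 starts beside H5, and at the end it still stands beside H5.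

The forecaster was given the drawing, the kind of step, the method and a note on the starting form, and no number. The forecaster read the start as a crowded, electron-rich metal hydride, with the carbon monoxide ligands withdrawing electron density and the trimethylphosphine donating it to make H5 more hydridic. It reasoned that the hydrogen, held cis to the phosphine, could migrate without any reorganising of the ligands. It judged that the alkene had to turn first, at a cost in back-donation that made up much of the barrier. It mistakenly expected the electron-poor chloropurine ring to make C1 a good hydride acceptor (such a ring makes the far carbon, C4, the electrophilic end), yet it reasoned that the substituted, hindered C1 took back part of that supposed gain. The forecaster settled on a modest barrier, above that of a pre-aligned alkene and typical of an easy migration. It pictured a tight four-centre saddle point, with the cobalt-hydrogen bond only a little stretched, the new carbon-hydrogen contact still long, and an agostic-like character developing. It judged the end only mildly downhill, as the new carbon-hydrogen bond and the kept Co5-C4 bond had to pay for an unsaturated metal, relieved only by an agostic contact, and for the lost conjugation between alkene and ring.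

Gas-phase electronic energy is meant, measured from the starting form. The computation gives an activation barrier of 13.6 kcal/mol. The path was followed from a single starting conformer. On the barrier the forecaster named 11.0 kcal/mol, which is 2.6 kcal/mol too low. The step ends 9.6 kcal/mol above its start, and that leaves a return barrier of 4.0 kcal/mol. The guess of -4.0 kcal/mol for end minus start lay 13.6 kcal/mol too low.

Now to the atoms that move. The alkene starts turned across the bond from Co5 to H5 and has not fully lined up at the transition state. Co5-H5 runs from 1.47 Å at the start to 1.53 Å in the transition state and to 1.73 Å at the end. The guess for Co5-H5 in the transition state, 1.56 Å, was 0.03 Å too long. C1-H5 moves from 1.48 Å in the transition structure to 1.17 Å at the end. On C1-H5 in the transition state the forecaster said 1.63 Å, which is 0.15 Å too long. At the saddle point the angle Co5-H5-C1 comes to 88°. C1-H5 forms while Co5-H5 and Co5-C1 turn into an agostic contact. At the end H5 and C1 are held by Co5 in an agostic contact that is not drawn. Co5-C1 runs from 2.05 Å at the start to 2.09 Å in the transition structure and to 2.17 Å at the end.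

Next come the bonds around them. At the transition state C1-C4 is 1.43 Å; it is 1.40 Å at the start and 1.50 Å at the end. At the transition state Co5-C4 is 2.00 Å, at the end 1.94 Å. Co5-C6 is 1.82 Å at the start, 1.77 Å at the transition state and 1.76 Å at the end.

Keep these notes beside the figures. The complex was computed as a singlet throughout. The electronic energies include no zero-point energy, and a hydrogen moves in this step. Forms with the ligands rearranged were not computed. No other reactive group of the molecule was tested. This is one step of the cycle, from a complex taken as already formed. The drawing fixed which carbon ends on cobalt, and the calculation did not choose it.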